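Let us start with what sits where on the board. On one side we have `CN=[C:1]=[N:6]C`, where C1 is the carbon between two nitrogens, N6 is one of those nitrogens, and each nitrogen carries a methyl group. On the other we have `COC(OC)[C:8](=[O:2])[OH:4]`, where C8 carries the carbonyl oxygen O2 and the oxygen O4, H4 sits on O4, and the carbon next to C8 bears two methoxy groups. We write the whole step as `CN=[C:1]=[N:6]C.COC(OC)[C:8](=[O:2])[OH:4]>>C/N=[C:1](/[NH:6]C)[O:2][C:8](C(OC)OC)=[O:4]`.

The step drawn here, read from left to right, is an addition of a carboxylic acid to a carbodiimide over a ring of six, giving the O-acylisourea.

Reading across the drawing, N6-H4 and C1-O2 form, and O4-H4 breaks. Meanwhile C8-O4 rises to a double bond, O2-C8 drops to a single bond, and N6-C1 drops to a single bond.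

Before any numbers, we ask what a forecaster would say from these drawings alone. The forecaster reasoned that the ring closing through H4 would let the proton move easily, and it concluded that the step should run as one event with no intermediate. The forecaster thought that C1 would stay a weak electrophile until N6 began to accept H4. It argued that the two methoxy groups should strengthen the acid and favour an early start for the proton. It concluded that N6-H4 should change before C1-O2. The forecaster judged that a step ending in a stable neutral species should put its transition state roughly midway. The forecaster reasoned that the weakly basic nitrogen should weigh against the step, while the electron-poor acid and the cumulated carbon should help it.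

Now the calculation, and first its conventions: energies are given in electronic energy at B3LYP-D3(BJ)/def2-SVP in the gas phase, unless something else is named, and a barrier is counted from the complex of the two partners. Charges are IAO charges and bond orders are Wiberg bond orders in the IAO basis.

We put our eyes on H4, with N6 and O4 on either side of it, and on the pair C1 and O2: 2% into the stretch of the path in which the bonds change, the electronic energy at B3LYP-D3(BJ)/def2-SVP in the gas phase stands at 5.1 kcal/mol above the complex of the two partners; N6-H4 is 1.62 Å long (bond order 0.19), C1-O2 is 2.44 Å long (0.04), O4-H4 is 1.02 Å long (0.66).

Where does the transition state lie? The transition state lies at 31% of the stretch of the path in which the bonds change. The blind forecast that the transition state would be central holds: judged by how far the bond changes have come at the transition state, 49% on average (under 40% early, over 60% late), the transition state is central; the per cent of the stretch says where it lies on the way, which is another measure.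

In what sequence do N6-H4 and C1-O2 change? The blind forecast that N6-H4 would change before C1-O2 along the path holds: along the path N6-H4 changes before C1-O2. For the proton's two bonds, along the path O4-H4 and N6-H4 change together. N6-H4 is half changed at 28% of the stretch of the path in which the bonds change, and C1-O2 is half changed at 50% of that stretch. The blind forecast that the path would run in one stage holds: the path runs in one stage.

How high is the climb? The calculation gives a barrier in electronic energy above the complex of the two partners at ωB97M-V/def2-TZVP//B3LYP-D3(BJ)/def2-SVP in the gas phase that comes to 15.8 kcal/mol. Beside it stands a barrier in electronic energy above the complex of the two partners at B3LYP-D3(BJ)/def2-SVP in the gas phase that comes to 14.1 kcal/mol. The blind forecast of 18.0 kcal/mol for the barrier in electronic energy above the complex of the two partners at B3LYP-D3(BJ)/def2-SVP in the gas phase came out 3.9 kcal/mol too high.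

Next we check C1-O2, N6-H4 and O4-H4 again: 76% into the stretch of the path in which the bonds change, the electronic energy at B3LYP-D3(BJ)/def2-SVP in the gas phase stands at 3.8 kcal/mol above the complex of the two partners; N6-H4 is 1.02 Å long (bond order 0.80), C1-O2 is 1.54 Å long (0.77), O4-H4 is 1.69 Å long (0.09).

The point at 76% of that stretch is not the path's end: its energy stands 10.4 kcal/mol above the minimum at the product end of the path. Overall the calculation finds a reaction energy of -6.6 kcal/mol in electronic energy between the minima at the two ends of the path at B3LYP-D3(BJ)/def2-SVP in the gas phase.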